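What has to be made and what has to be broken in `COC(=O)c1ccc([C:4](=[O:5])/[CH:3]=[C:2](/C)[O:7][CH:1]=O)cc1>>COC(=O)c1ccc(/[C:4]([O:5][CH:1]=O)=[CH:3]/[C:2](C)=[O:7])cc1`?

One bond is made and one is broken: O5-C1 forms and O7-C1 breaks. As drawn, from left to right, this step is a 1,5-shift of an acyl group between the two oxygens of an enol ester of a 1,3-dicarbonyl compound.

Take the left side slowly, group by group. A benzene ring carries two groups opposite each other. One is a methyl ester, and none of its bonds changes between the two sides. The other is the carbonyl carbon C4, which is double-bonded to O5 and single-bonded to C3. C3 carries one hydrogen and a double bond to C2. C2 bears a methyl group and O7, and O7 is single-bonded to C1. C1 is the carbon of a formyl group: beside O7 it holds one hydrogen and another oxygen, unlabelled and double-bonded to it. That formyl group is the acyl group of this step, and C1 is the atom that changes its partner, from O7 to O5.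

Now look at the chain that joins the two oxygens, running O5, C4, C3, C2, O7. Every link in it changes order. O5-C4 drops to a single bond, C4-C3 rises to a double bond, C3-C2 drops to a single bond, and C2-O7 rises to a double bond.

In the product, O5 bears the formyl group, C4 bears the benzene ring, O5 and the new double bond to C3, and C2 is a ketone carbon, holding its methyl group and O7 as the carbonyl oxygen.

On geometries from B3LYP-D3(BJ)/def2-SVP throughout: electronic energies in the gas phase, with barriers from the reactant at its lowest located minimum. +0.1 kcal/mol: by so much this step's barrier moves from B3LYP/def2-SVP, 10.2 kcal/mol, to B3LYP-D3(BJ)/def2-SVP, 10.3 kcal/mol. For that change the class's median is -0.1 kcal/mol over 160 steps computed alike; eight of ten lie between -1.7 kcal/mol and +0.3 kcal/mol; this step lies inside that span. The class's median move, -0.1 kcal/mol, is small: what counts on a next step of this class computed alike is the allowance: the barrier at B3LYP/def2-SVP with the median added came within 1.6 kcal/mol of the barrier at B3LYP-D3(BJ)/def2-SVP in eight of ten or more of these steps. Tried on this step: 10.1 kcal/mol expected, 10.3 kcal/mol found at B3LYP-D3(BJ)/def2-SVP: off by 0.2 kcal/mol, inside the allowance.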